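In `CO[c:3]1[cH:5][cH:9]o[cH:4]1` the methoxy group stands on C3, in a five-membered ring with one oxygen. C4 lies next to C3 and is bonded to the ring oxygen; C9, bonded to C5, is the other neighbour of that oxygen. In `CCOC(=O)C[CH:1]=[O:7]` the aldehyde group, C1 and O7, is joined through a methylene group to the ethyl ester group. The step as drawn is `CO[c:3]1[cH:5][cH:9]o[cH:4]1.CCOC(=O)C[CH:1]=[O:7]>>CCOC(=O)C[C@@H:1]1[C@H:4]2O[C@H:9]([CH:5]=[C:3]2OC)[O:7]1`. The step drawn here, read from left to right, is a hetero-Diels-Alder reaction of a diene with a heterodienophile.

C4-C1 and C9-O7 are the new bonds, so C4 and C9, the two ring carbons on the ring oxygen, each gain a partner from the aldehyde group. C3-C5 rises to a double bond, which in the product carries the methoxy group at C3. C4-C3 and C5-C9 each drop to a single bond, and C1-O7 drops to a single bond as well. At the saddle point the reacting atoms form a ring of six atoms, and the shape is endo. The saddle point and the minima on both sides were optimised at B3LYP-D3(BJ)/def2-SVP; each further level is a single point on these geometries.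

How high is this saddle point at each level? How far does the number differ from one level to the next? And what does the reaction energy come to at each of them? Unless something else is named, barriers are counted from the separated molecules and given in electronic energy, in the gas phase, at B3LYP-D3(BJ)/def2-SVP.

For the geometry's own level, the calculation gives a 13.1 kcal/mol barrier in electronic energy above the separated molecules at B3LYP-D3(BJ)/def2-SVP in the gas phase. The first single point yields a 12.6 kcal/mol barrier in electronic energy above the separated molecules at M06-2X/6-31G(d)//B3LYP-D3(BJ)/def2-SVP in the gas phase. The second comes to a 9.7 kcal/mol barrier in electronic energy above the separated molecules at PBE0-D3(BJ)/def2-SVP//B3LYP-D3(BJ)/def2-SVP in the gas phase. A third single point brings a 15.4 kcal/mol barrier in electronic energy above the separated molecules at ωB97M-V/def2-TZVP//B3LYP-D3(BJ)/def2-SVP in the gas phase. The last one yields a 16.5 kcal/mol barrier in electronic energy above the separated molecules at ωB97X-D/6-311+G(d,p)//B3LYP-D3(BJ)/def2-SVP in the gas phase.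

Now the two ends of the step, taken in the same order. The geometry's own level has a reaction energy that comes to -3.9 kcal/mol in electronic energy between the separate, relaxed molecules of the two sides at B3LYP-D3(BJ)/def2-SVP in the gas phase. The first single point yields a reaction energy that comes to -11.3 kcal/mol in electronic energy between the separate, relaxed molecules of the two sides at M06-2X/6-31G(d)//B3LYP-D3(BJ)/def2-SVP in the gas phase. The second has a reaction energy that comes to -11.6 kcal/mol in electronic energy between the separate, relaxed molecules of the two sides at PBE0-D3(BJ)/def2-SVP//B3LYP-D3(BJ)/def2-SVP in the gas phase. The third brings a reaction energy that comes to -7.7 kcal/mol in electronic energy between the separate, relaxed molecules of the two sides at ωB97M-V/def2-TZVP//B3LYP-D3(BJ)/def2-SVP in the gas phase. The last stands at a reaction energy that comes to -5.0 kcal/mol in electronic energy between the separate, relaxed molecules of the two sides at ωB97X-D/6-311+G(d,p)//B3LYP-D3(BJ)/def2-SVP in the gas phase.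

Each single point can now be set against the barrier at the level that produced the geometries, one at a time. For the first, with B3LYP-D3(BJ)/def2-SVP as the reference, M06-2X/6-31G(d)//B3LYP-D3(BJ)/def2-SVP moves the barrier, counted from the separated molecules, by no more than 0.5 kcal/mol, in electronic energy in the gas phase: the two values count as about the same. For the second, with B3LYP-D3(BJ)/def2-SVP as the reference, PBE0-D3(BJ)/def2-SVP//B3LYP-D3(BJ)/def2-SVP gives a barrier, counted from the separated molecules, that is 3.4 kcal/mol lower, in electronic energy in the gas phase. For the third, with B3LYP-D3(BJ)/def2-SVP as the reference, ωB97M-V/def2-TZVP//B3LYP-D3(BJ)/def2-SVP gives a barrier, counted from the separated molecules, that is 2.3 kcal/mol higher, in electronic energy in the gas phase. For the last, with B3LYP-D3(BJ)/def2-SVP as the reference, ωB97X-D/6-311+G(d,p)//B3LYP-D3(BJ)/def2-SVP gives a barrier, counted from the separated molecules, that is 3.4 kcal/mol higher, in electronic energy in the gas phase.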